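`CC(C)=[C:2]1[O:3][C:6](=O)[C@H:1]1C(=O)C(F)(F)F`

A carbonyl group bearing a trifluoromethyl group sits on C1 beside one hydrogen, a double bond to a carbon with two methyl groups sits on C2, and a carbonyl oxygen sits on C6, in the step `CC(C)=[C:2]1[O:3][C:6](=O)[C@H:1]1C(=O)C(F)(F)F>>CC(C)=[C:2]=[CH:1]C(=O)C(F)(F)F.O=[C:6]=[O:3]`. The step drawn here, read from left to right, is a loss of carbon dioxide from a 4-alkylidene beta-lactone to an allene.

What is the molecule on the left? It is a four-membered ring of C1, C2, O3 and C6, with O3 as its one ring atom that is no carbon. C6 is the carbonyl carbon of the lactone, bonded to C1 and O3. C1 is drawn with a defined configuration.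

What stands on the right? There are two molecules. In the allene, C2 carries one double bond to C1 and another to the carbon with the two methyl groups. C1 has three neighbours there: C2, its hydrogen and the carbonyl carbon of the side chain. In carbon dioxide, C6 carries double bonds to O3 and to its carbonyl oxygen.

Which bonds change? On the product side, C1-C2 rises to a double bond and C6-O3 rises to a double bond. C1-C6 breaks and O3-C2 breaks, on opposite sides of the ring, and the ring opens into the two molecules.

Electronic energies in the gas phase are used throughout; each reaction energy is taken between the separate, relaxed molecules of the two sides; the two levels differ in how the energy is computed, not in the structures: the geometries are those of B3LYP-D3(BJ)/def2-SVP. From B3LYP/def2-SVP to B3LYP-D3(BJ)/def2-SVP this step's reaction energy goes from -10.4 kcal/mol to -5.9 kcal/mol: a shift of +4.5 kcal/mol. Among the 60 steps counted for this class, the median shift is +3.3 kcal/mol, with eight of ten between +2.9 kcal/mol and +4.5 kcal/mol; among those counted, this step lies at the upper end of that span. For a further step in this class, add 3.3 kcal/mol to its reaction energy at B3LYP/def2-SVP to estimate the one at B3LYP-D3(BJ)/def2-SVP, usually to within 1.2 kcal/mol, as far as that span reaches from the median; the margin tells how well the one level can stand in for the other in this class, not how accurate either is. For this step the rule yields -10.4 kcal/mol plus 3.3 kcal/mol, that is -7.1 kcal/mol; at B3LYP-D3(BJ)/def2-SVP the calculation gives -5.9 kcal/mol; the difference, 1.2 kcal/mol, is inside the margin.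

How often such an estimate holds was counted on some computed cases of the class; for further cases it may hold less often.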